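Right, I start at the reactant end and read the structures. The step as drawn is `C/[N:1]=[N+:9](\C)[N-:8]c1cc(F)cc(F)c1.Br[C:7]#[CH:3]>>C[N:1]1[N:9](C)[N:8](c2cc(F)cc(F)c2)[CH:3]=[C:7]1Br`. As drawn, from left to right, this step is a 1,3-dipolar cycloaddition of an azimine to an alkyne.

I take the left molecule. It holds a chain of three nitrogens, with N9 in the middle, bonded to both N1 and N8. N1 carries a methyl group and is double-bonded to N9. N9 carries the second methyl group and the formal plus charge. N8 carries the formal minus charge and a phenyl ring with two fluorine atoms. Now the other molecule. It has two carbons joined by a triple bond. C7 carries the bromine. C3 carries a hydrogen.

Next I read the right side of the arrow. Two bonds form: N1-C7 and N8-C3. So N1 and N8, the two ends of the nitrogen chain, each take one carbon of the alkyne. N9 gets no new bond of its own. I walk around the new ring: N1, N9, N8, C3, C7, and back to N1. That makes five ring atoms. N1-N9 is drawn single in this ring. C7-C3 is drawn double in it. The bromine stays on C7 and the hydrogen on C3. The phenyl ring stays on N8. Both methyl groups stay where they were, on N1 and N9. The formal charges are gone from the drawing. That is all I can read off the structures. For the rest I turn to the calculation.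

Two conventions come in here. Unless something else is named, an energy here is an electronic energy at B3LYP-D3(BJ)/def2-SVP in the gas phase, and a barrier is counted from the complex of the two partners. Bond orders are Wiberg bond orders in the IAO basis.

Where does the transition state lie on the way from the left side to the right? The transition state lies at 39% of the stretch of the path in which the bonds change. I turn to N1-C7 and N8-C3 there, and at 39% of the stretch of the path in which the bonds change the electronic energy at B3LYP-D3(BJ)/def2-SVP in the gas phase is 17.5 kcal/mol above the complex of the two partners, with N1-C7 at 2.12 Å (bond order 0.35), N8-C3 at 2.22 Å (0.29). What barrier does that make? The calculation gives a 17.5 kcal/mol barrier in electronic energy above the complex of the two partners at B3LYP-D3(BJ)/def2-SVP in the gas phase, and right beside it stands a 19.7 kcal/mol barrier in electronic energy above the complex of the two partners at ωB97M-V/def2-TZVP//B3LYP-D3(BJ)/def2-SVP in the gas phase. How do the bond changes place this transition state? Judged by how far the bond changes have come, the transition state is early. The path has a single stage.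

I look at N1-C7 and N8-C3 once more, and at 98% of the stretch of the path in which the bonds change the electronic energy at B3LYP-D3(BJ)/def2-SVP in the gas phase is 34.7 kcal/mol below the complex of the two partners, with N1-C7 at 1.44 Å (bond order 1.07), N8-C3 at 1.55 Å (0.93). The point at 98% of that stretch is not the path's end: its energy stands 13.4 kcal/mol above the minimum at the product end of the path. The step as a whole has a -48.1 kcal/mol reaction energy in electronic energy between the minima at the two ends of the path at B3LYP-D3(BJ)/def2-SVP in the gas phase.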